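`C[C:3]([CH3:5])=[C:4](c1ccccc1F)[CH:9]=[O:7]`

H5-O7 has to be made and H5-C5 has to be broken in `C[C:3]([CH3:5])=[C:4](c1ccccc1F)[CH:9]=[O:7]>>C[C:3](=[CH2:5])/[C:4](c1ccccc1F)=[CH:9]\[OH:7]`. The step drawn here, read from left to right, is a [1,5] sigmatropic shift of hydrogen from a methyl group, cis to the carbonyl group, to the oxygen of an enone or enal, giving a dienol. The reactant, `C[C:3]([CH3:5])=[C:4]([CH:9]=[O:7])c1ccccc1F`, carries a carbon-carbon double bond, C3-C4, with four substituents and no hydrogen on either atom. C3 bears two methyl groups, and the carbon of one of them, C5, holds H5 among its three hydrogens. C4 bears an ortho-fluorophenyl group and a formyl group, whose carbon C9 has one hydrogen and a double bond to O7. In the product, `[CH2:5]=[C:3](C)/[C:4](=[CH:9]\[OH:7])c1ccccc1F`, C3-C5 rises to a double bond, and C5 is a methylene end with two hydrogens. C4-C9 also rises to a double bond, and C3-C4 drops to a single bond. C9-O7 drops to a single bond, and O7 now bears the former H5 as the oxygen of a hydroxyl group on C9. Both barriers count from the reactant at its lowest located minimum, at B3LYP-D3(BJ)/def2-SVP in the gas phase, with geometries and harmonic frequencies of that level; in this class one molecule passes through the saddle point. The zero-point energy is the vibrational energy left at absolute zero; the saddle point's share less the starting point's is added to the electronic barrier. -2.5 kcal/mol: that is the correction of this step, whose barrier is 25.4 kcal/mol in electronic energy and 22.9 kcal/mol with zero-point energy. The median of the corrections over 225 counted steps of this class is -2.6 kcal/mol; between -2.8 kcal/mol and -2.5 kcal/mol lie four of five; the step told here lies at the upper end of that range. An estimate for a further step of the class: its electronic barrier with 2.6 kcal/mol taken off, give or take 0.2 kcal/mol; at least four counted steps in five bear that out. What the median correction gives here, 22.8 kcal/mol, misses the computed 22.9 kcal/mol by 0.1 kcal/mol: inside the margin.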